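Let us put the step on the board as drawn: `Br[c:1]1[cH:9][cH:7]o[cH:3]1.C/[N:2]=[CH:8]/c1ccco1>>C[N:2]1[C@H:3]2O[C@H:7]([CH:9]=[C:1]2Br)[C@H:8]1c1ccco1`. We start with the groups on and beside the reacting atoms. In the ring of `Br[c:1]1[cH:9][cH:7]o[cH:3]1` the bromine sits on C1, and C1 stands next to C3. C3 carries one hydrogen and is bonded to the ring oxygen. C7 is bonded to that same oxygen, and it carries a hydrogen and has C9 beside it. In `C/[N:2]=[CH:8]/c1ccco1` the methyl group sits on N2, while C8 carries a hydrogen and a furan ring, joined through the carbon next to that ring's oxygen.

The step drawn here, read from left to right, is a hetero-Diels-Alder reaction of a diene with a heterodienophile. Two new bonds form, C7-C8 and C3-N2. C8-N2 drops to a single bond, C7-C9 and C1-C3 each drop to a single bond, and C9-C1 rises to a double bond. At the saddle point the reacting atoms form a ring of six atoms, and the transition state is exo.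

The saddle point and the minima on both sides are optimised at B3LYP-D3(BJ)/def2-SVP, and each further level we write up is a single point on those geometries. How high is the saddle point? Where does the product stand against the two reactants? How far do those numbers differ from level to level?

Here the level is B3LYP-D3(BJ)/def2-SVP in the gas phase, energies are told in electronic energy and a barrier is measured from the separated molecules, save where something else is named. The calculation arrives at a barrier that comes to 24.0 kcal/mol above the separated molecules, in electronic energy at B3LYP-D3(BJ)/def2-SVP in the gas phase. Alongside it stands a 0.6 kcal/mol reaction energy between the separate, relaxed molecules of the two sides, in electronic energy at B3LYP-D3(BJ)/def2-SVP in the gas phase.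

Now a new line goes on the board. This single point yields a barrier that comes to 28.4 kcal/mol above the separated molecules, in electronic energy at B3LYP-D3(BJ)/def2-TZVP//B3LYP-D3(BJ)/def2-SVP in the gas phase. Next to it we write a 5.7 kcal/mol reaction energy between the separate, relaxed molecules of the two sides, in electronic energy at B3LYP-D3(BJ)/def2-TZVP//B3LYP-D3(BJ)/def2-SVP in the gas phase. Set against B3LYP-D3(BJ)/def2-SVP, B3LYP-D3(BJ)/def2-TZVP//B3LYP-D3(BJ)/def2-SVP raises the barrier, counted from the separated molecules, by 4.4 kcal/mol; both barriers are in electronic energy in the gas phase.

We turn to the next line. Here we read a barrier that comes to 24.1 kcal/mol above the separated molecules, in electronic energy at M06-2X/6-31G(d)//B3LYP-D3(BJ)/def2-SVP in the gas phase. The second entry on this line is a -5.1 kcal/mol reaction energy between the separate, relaxed molecules of the two sides, in electronic energy at M06-2X/6-31G(d)//B3LYP-D3(BJ)/def2-SVP in the gas phase. Set against B3LYP-D3(BJ)/def2-SVP, M06-2X/6-31G(d)//B3LYP-D3(BJ)/def2-SVP moves the barrier, counted from the separated molecules, by 0.1 kcal/mol: the two values count as about the same; both barriers are in electronic energy in the gas phase.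

Then we write up another line. Its first entry is a barrier that comes to 26.2 kcal/mol above the separated molecules, in electronic energy at ωB97X-D/def2-SVP//B3LYP-D3(BJ)/def2-SVP in the gas phase. Beside that stands a -5.7 kcal/mol reaction energy between the separate, relaxed molecules of the two sides, in electronic energy at ωB97X-D/def2-SVP//B3LYP-D3(BJ)/def2-SVP in the gas phase. Set against B3LYP-D3(BJ)/def2-SVP, ωB97X-D/def2-SVP//B3LYP-D3(BJ)/def2-SVP raises the barrier, counted from the separated molecules, by 2.2 kcal/mol; both barriers are in electronic energy in the gas phase.

One line remains on the board. On this line we note a barrier that comes to 30.4 kcal/mol above the separated molecules, in electronic energy at ωB97X-D/def2-TZVP//B3LYP-D3(BJ)/def2-SVP in the gas phase. With it goes a -1.1 kcal/mol reaction energy between the separate, relaxed molecules of the two sides, in electronic energy at ωB97X-D/def2-TZVP//B3LYP-D3(BJ)/def2-SVP in the gas phase. Set against B3LYP-D3(BJ)/def2-SVP, ωB97X-D/def2-TZVP//B3LYP-D3(BJ)/def2-SVP raises the barrier, counted from the separated molecules, by 6.4 kcal/mol; both barriers are in electronic energy in the gas phase.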